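The case under discussion is the step `N#Cc1cccc([N:4]=[N+:7]=[N-:1])c1.C/[CH:6]=[CH:5]\C=O>>C[C@@H:6]1[N:4](c2cccc(C#N)c2)[N:7]=[N:1][C@@H:5]1C=O`. N4 of the azide carries a benzene ring with a cyano group in the meta position, N1 stands at the free end of the azide chain, and N7 lies between them. In the alkene, C6 carries a methyl group and C5 carries the aldehyde group, and these two substituents are drawn cis across C6-C5. Two bonds form, N4-C6 and N1-C5, so a five-membered ring closes through N4, N7, N1, C5 and C6. In the product, N4-N7 drops to a single bond and C6-C5 drops to a single bond, while the methyl group remains on C6 and the aldehyde group on C5. As drawn, from left to right, this step is a 1,3-dipolar cycloaddition of an azide to an alkene.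

At the saddle point the reacting atoms form a ring of five atoms, and the arrangement is s-cis, with the oxygen of the carbonyl group on C5 on the same side of its bond to C5 as the double bond C6-C5. How high does this saddle point stand? And does the name "the barrier" refer to one number once the same structures are evaluated at other levels?

One convention comes first: what follows is electronic energy at ωB97M-V/def2-TZVP on geometries from B3LYP-D3(BJ)/def2-SVP in the gas phase, with each barrier counted from the separated molecules, wherever nothing else is named. For this saddle point the calculation finds a 16.5 kcal/mol barrier above the separated molecules, in electronic energy at ωB97M-V/def2-TZVP//B3LYP-D3(BJ)/def2-SVP in the gas phase. That number is one of four attached to the same structures. Keeping the structures of the saddle point and of the minima on both sides as B3LYP-D3(BJ)/def2-SVP gave them, the barrier in electronic energy above the separated molecules in the gas phase is 11.1 kcal/mol at B3LYP-D3(BJ)/def2-SVP, 17.8 kcal/mol at B3LYP/6-31G(d), 15.0 kcal/mol at ωB97X-D/def2-SVP and 16.5 kcal/mol at ωB97M-V/def2-TZVP.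

How far do the figures move from that of the level that supplied the geometries? In electronic energy in the gas phase, the change from B3LYP-D3(BJ)/def2-SVP to B3LYP/6-31G(d)//B3LYP-D3(BJ)/def2-SVP raises the barrier, counted from the separated molecules, by 6.7 kcal/mol. Likewise, in electronic energy in the gas phase, the change from B3LYP-D3(BJ)/def2-SVP to ωB97X-D/def2-SVP//B3LYP-D3(BJ)/def2-SVP raises the barrier, counted from the separated molecules, by 3.9 kcal/mol.

The five-membered ring of the product marks the end of the path. The step has a reaction energy that comes to -15.6 kcal/mol between the minima at the two ends of the path, in electronic energy at B3LYP-D3(BJ)/def2-SVP in the gas phase. It also has a reaction energy that comes to -21.9 kcal/mol between the minima at the two ends of the path, in electronic energy at ωB97M-V/def2-TZVP//B3LYP-D3(BJ)/def2-SVP in the gas phase.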